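`C[Si](C)(C)O[C:3]1=[CH:9][C@@H:1](C)[S:7](=O)(=O)[CH2:5]1`

Let us start with what both reactions share on the board. Each has a ring running S7, C1, C9, C3, C5 and back to S7, with two oxygens on S7, a methyl group on C1 and a double bond between C9 and C3. Each gives up sulfur dioxide and leaves an open-chain diene. Here is the trimethylsiloxy member, `C[Si](C)(C)O[C:3]1=[CH:9][C@@H:1](C)[S:7](=O)(=O)[CH2:5]1>>C[Si](C)(C)O[C:3](/[CH:9]=[CH:1]/C)=[CH2:5].O=[S:7]=O`, and here is the acetyl member, `CC(=O)[C:3]1=[CH:9][C@H:1](C)[S:7](=O)(=O)[CH2:5]1>>CC(=O)[C:3](/[CH:9]=[CH:1]/C)=[CH2:5].O=[S:7]=O`. In both, C1-S7 breaks and C5-S7 breaks in the same step.

What we have changed is the group on C3: trimethylsiloxy in one member, acetyl in the other. C3 holds neither of the breaking bonds. It stands next to C5, which parts from S7, and C9 stands between it and C1, the other carbon that parts from S7.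

That leaves us some open questions. How high is the barrier with each group? How far has each breaking bond come at the transition state? Where does each reaction end?

We need a common footing for the energies. Here the level is ωB97M-V/def2-TZVP//B3LYP-D3(BJ)/def2-SVP in the gas phase, energies are told in electronic energy and a barrier is measured from the reactant at its lowest located minimum, save where something else is named. In the calculation, from the trimethylsiloxy member to the acetyl member the barrier in electronic energy above the reactant at its lowest located minimum at ωB97M-V/def2-TZVP//B3LYP-D3(BJ)/def2-SVP in the gas phase goes up by 3.5 kcal/mol, from 29.4 kcal/mol to 32.9 kcal/mol.

Now let us look inside each transition state. By bond order is meant the Wiberg bond order in the IAO basis, at B3LYP-D3(BJ)/def2-SVP. The bond to ask about now is C5-S7, on the atom beside C3. How far has it come? The share of its change in bond order that C5-S7 has made at the transition state of the trimethylsiloxy member, 34%, is smaller than that at the transition state of the acetyl member, 40%. Then we move across the ring to C1-S7, with C9 between it and the group. The share of its change in bond order that C1-S7 has made at the transition state of the acetyl member, 67%, is larger than that at the transition state of the trimethylsiloxy member, 60%. For the pair, the mean share of their change in bond order that the two breaking bonds have made at the transition state of the acetyl member, 53%, is larger than that at the transition state of the trimethylsiloxy member, 47%.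

Which bond is further along within each member? At the transition state of the trimethylsiloxy member, C5-S7 is less advanced than C1-S7, and at the transition state of the acetyl member, C5-S7 is less advanced than C1-S7. How evenly do the bonds change? The synchronicity at the transition state of the trimethylsiloxy member, 0.72, and that at the transition state of the acetyl member, 0.75, are about the same. And where on the path do these saddle points sit? The transition state is central in both members.

Now the products, diene and sulfur dioxide pulled apart. The reaction energy in electronic energy between the separate, relaxed molecules of the two sides at ωB97M-V/def2-TZVP//B3LYP-D3(BJ)/def2-SVP in the gas phase for the acetyl member, 20.2 kcal/mol, is higher than that for the trimethylsiloxy member, 16.6 kcal/mol.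

We return to the two barriers, this time at the level of the geometries. The barrier in electronic energy above the reactant at its lowest located minimum at B3LYP-D3(BJ)/def2-SVP in the gas phase for the acetyl member, 19.2 kcal/mol, is higher than that for the trimethylsiloxy member, 15.1 kcal/mol.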